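In `CCC[C:4]([CH:7]=[CH2:3])=[CH2:9].O=[N+]([O-])[CH:2]=[CH2:1]>>CCC[C:4]1=[CH:7][CH2:3][CH2:1][C@@H:2]([N+](=O)[O-])[CH2:9]1`, the diene runs C3, C7, C4, C9, and its inner carbon C4 bears a propyl group next to the terminus C9. The nitro group sits directly on C2 of the other partner, and C2 is itself a reacting atom. As drawn, C3-C1 and C9-C2 form and close a six-membered ring. C1-C2, C3-C7 and C4-C9 each drop to a single bond, and C7-C4 rises to a double bond. As drawn, from left to right, this step is a Diels-Alder reaction. The transition state is endo, the reference group being the nitro group, and its reacting atoms form a ring of six.

The forecaster reasoned that the nitro group would withdraw electron density from C1 and C2, and that the propyl group would enrich the diene. It argued that such a pairing should bring the barrier well below that of two unactivated partners. For the reaction energy, the forecaster reasoned that exchanging two carbon-carbon pi bonds for two sigma bonds should release a great deal of energy. It expected the loss of conjugation in the diene to offset part of that gain.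

How high, then, is the climb? Energies are given in electronic energy at ωB97M-V/def2-TZVP//B3LYP-D3(BJ)/def2-SVP in the gas phase and a barrier is counted from the separated molecules, unless something else is named. The calculation arrives at a barrier that comes to 13.8 kcal/mol above the separated molecules, in electronic energy at ωB97M-V/def2-TZVP//B3LYP-D3(BJ)/def2-SVP in the gas phase. The blind forecast of 14.5 kcal/mol for the barrier in electronic energy above the separated molecules at ωB97M-V/def2-TZVP//B3LYP-D3(BJ)/def2-SVP in the gas phase turned out 0.7 kcal/mol too high, which counts as a hit.

The same saddle point can also be taken to other levels. One set of structures, the saddle point and the minima on both sides as optimised at B3LYP-D3(BJ)/def2-SVP, gives a barrier in electronic energy above the separated molecules in the gas phase of 6.4 kcal/mol at B3LYP-D3(BJ)/def2-SVP, 10.3 kcal/mol at M06-2X/6-311+G(d,p), 4.7 kcal/mol at PBE0-D3(BJ)/def2-SVP and 13.8 kcal/mol at ωB97M-V/def2-TZVP. Set against the level of the geometries, in electronic energy in the gas phase, the change from B3LYP-D3(BJ)/def2-SVP to M06-2X/6-311+G(d,p)//B3LYP-D3(BJ)/def2-SVP raises the barrier, counted from the separated molecules, by 3.9 kcal/mol. On the same comparison, in electronic energy in the gas phase, the change from B3LYP-D3(BJ)/def2-SVP to PBE0-D3(BJ)/def2-SVP//B3LYP-D3(BJ)/def2-SVP lowers the barrier, counted from the separated molecules, by 1.7 kcal/mol.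

The step leads to a -46.6 kcal/mol reaction energy between the minima at the two ends of the path, in electronic energy at ωB97M-V/def2-TZVP//B3LYP-D3(BJ)/def2-SVP in the gas phase. The same path shows a -45.4 kcal/mol reaction energy between the minima at the two ends of the path, in electronic energy at B3LYP-D3(BJ)/def2-SVP in the gas phase. The two sides stand at a -52.5 kcal/mol reaction energy between the separate, relaxed molecules of the two sides, in electronic energy at ωB97M-V/def2-TZVP//B3LYP-D3(BJ)/def2-SVP in the gas phase. The blind forecast of -40.0 kcal/mol for the reaction energy in electronic energy between the separate, relaxed molecules of the two sides at ωB97M-V/def2-TZVP//B3LYP-D3(BJ)/def2-SVP in the gas phase turned out 12.5 kcal/mol too high.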